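I have been looking at this step: how far along its path does the saddle point lie, and does that go with the other steps of its class?

Let us start at the reactant end of the path, where no bond has begun to change, and write the step down with its labels: `FC(F)(F)[C:6]([CH:4]=[CH2:7])=[N+:9]=[N-:1]>>FC(F)(F)[C:6]1=[CH:4][CH2:7][N:1]=[N:9]1`. The step drawn here, read from left to right, is a 1,5-electrocyclisation of a vinyldiazo compound to a 3H-pyrazole.

Take the left-hand molecule atom by atom. It is an open chain with no ring anywhere. C7 is a methylene end, bearing two hydrogens, and it is joined by a double bond to C4, which bears one hydrogen. C4 is joined by a single bond to C6. C6 bears no hydrogen: its three neighbours are C4, the carbon of a trifluoromethyl group, and N9. C6 is drawn with a double bond to N9, and N9 with a double bond to N1. N9 has the formal positive charge and N1 the formal negative charge, and the molecule as a whole is neutral. Counted along the chain, the atoms run C7, C4, C6, N9, N1, and the two ends of that chain are unbonded.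

Now the right-hand molecule. It has a ring of five atoms, and all five come from the chain: C6, C4, C7, N1, N9, in that order around the ring. The two ends have been joined. C7-N1 is the new bond, the one bond that forms in this step, and no bond breaks. C4-C6 rises to a double bond. C7-C4 drops to a single bond, and so does C6-N9. N9-N1 is drawn as a double bond on both sides of the arrow. The formal charges of the left-hand molecule are gone from the drawing on the right.

What does this step bear at its reacting atoms? The trifluoromethyl group stands on C6 and stays there in the ring, where C6 is bonded to N9 and to C4. C4 keeps its one hydrogen. C7 keeps its two hydrogens, and N1 bears no hydrogen and no group at all. No other group stands on the chain. The bond to watch along the path is C7-N1: how far has it come at the saddle point?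

Counted from the minimum at the reactant end of the path, the energies are electronic, at B3LYP-D3(BJ)/def2-SVP in the gas phase; how far a bond has come is measured by the share made of its change in Wiberg bond order from end to end of the path. 25.7 kcal/mol up to the saddle point, -6.0 kcal/mol from end to end of the path. The saddle point has C7-N1 at 2.19 Å (bond order 0.46). The forming bond has come 41% of its way at the saddle point; the 58 steps of its class computed alike show a median of 41%, eight of ten between 38% and 43%: this step lies inside that span. Cut in two at their median reaction energy, -2.4 kcal/mol, these steps part so: the half with the lower reaction energies has its saddle points at a median of 40%, the other half at 42%: in this class the bonds have come less far at the saddle points of the steps with the lower reaction energies; this step is of the half with the lower reaction energies. Beside two other classes computed alike, from the most downhill on, each with its median reaction energy and the median of how far the bonds have come at its saddle points: 149 steps of the kind a 1,3-dipolar cycloaddition of a nitrile imine to an alkyne: -107.9 kcal/mol, 15%; 36 steps of the kind a transfer of two hydrogens from an amine borane to an imine: -19.1 kcal/mol, 38%; this step's own class, 58 steps: -2.4 kcal/mol, 41%. On a next step of this step's class allow for 3 points to either side of the class's median: eight of ten or more of its steps lie within that; less far the lower that next step's reaction energy. This step's reaction energy is better taken from ωB97M-V/def2-TZVP, which on the same geometries gives -13.0 kcal/mol. At ωB97M-V/def2-TZVP the median reaction energy for this step's class would be about -9 kcal/mol in place of -2.4 kcal/mol.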